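`CCOC(=O)[C@:1]1([N+:3](=[O:4])[O-:6])CCCC[CH2:5]1`

Which bonds are made and lost when a nitro group and a neighbouring hydrogen leave the carbon ring of the ester below? The ring is a saturated six-membered carbocycle. C1 is a ring carbon that bears two groups: an ethyl ester group and a nitro group, whose nitrogen N3 is bonded to C1. C5, the ring neighbour of C1, is a methylene carbon, and H5 is one of its two hydrogens. In the nitro group, N3 carries a formal positive charge, O4 is doubly bonded to N3, and O6 is singly bonded to N3 and carries a formal negative charge. The reaction as drawn is `CCOC(=O)[C@:1]1([N+:3](=[O:4])[O-:6])CCCC[CH2:5]1>>CCOC(=O)[C:1]1=[CH:5]CCCC1.[N:3](=[O:4])[OH:6]`. The step drawn here, read from left to right, is a five-centre loss of nitrous acid from a nitroalkane. The left side is one molecule, `CCOC(=O)[C:1]1([N+:3](=[O:4])[O-:6])CCCC[CH2:5]1`. The right side has two: the ring ester `CCOC(=O)[C:1]1=[CH:5]CCCC1` and nitrous acid, `[O:4]=[N:3][OH:6]`, in which the two formal charges of the nitro group are gone. The new bond is H5-O6: H5 passes from C5 to O6, and the H5-C5 bond is lost. The C1-N3 bond breaks, which parts N3, O4 and O6 from the ring. C5-C1 rises to a double bond. In the ring ester, the ester group stands on C1, one end of that double bond, and C5, the other end, carries one remaining hydrogen. By reaction energy is meant the difference between the separate, relaxed molecules of the two sides; one set of geometries, optimised at B3LYP-D3(BJ)/def2-SVP, serves both levels; electronic energies in the gas phase are used throughout. The reaction energy of this step is 21.4 kcal/mol at B3LYP-D3(BJ)/def2-SVP, 16.3 kcal/mol at ωB97M-V/def2-TZVP, a shift of -5.1 kcal/mol. Within the class, over 66 counted steps, the shift has its median at -5.2 kcal/mol; -6.1 kcal/mol to -4.2 kcal/mol holds eight of ten; this step, one of those counted, lies inside that span. With a further step of this class in hand, the class's rule gives that step's reaction energy at ωB97M-V/def2-TZVP as the one at B3LYP-D3(BJ)/def2-SVP less 5.2 kcal/mol; 1.0 kcal/mol is the margin, that span's farthest reach from its median; such a margin covers the move from one level to the other and says nothing of the error left at the second. Applied to this step, the rule turns 21.4 kcal/mol into 16.2 kcal/mol (less 5.2 kcal/mol); at ωB97M-V/def2-TZVP the calculation gives 16.3 kcal/mol, a gap of 0.1 kcal/mol, inside the margin.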